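`N#Cc1ccc([C:5]#[C:8][CH2:4][O:3][S:2]c2ccccc2)cc1`

In the starting material, S2 carries a phenyl group and a single bond to O3. O3 is bonded to the methylene carbon C4, and C4 stands on the alkyne carbon C8. The other alkyne carbon, C5, bears a benzene ring with a cyano group para to the alkyne. The reaction as drawn is `N#Cc1ccc([C:5]#[C:8][CH2:4][O:3][S:2]c2ccccc2)cc1>>N#Cc1ccc([C:5](=[C:8]=[CH2:4])[S@:2](c2ccccc2)=[O:3])cc1`. The step drawn here, read from left to right, is a [2,3]-sigmatropic rearrangement of a propargylic sulfenate to an allenyl sulfoxide. C5-S2 forms, so the sulfur comes to stand on the carbon that bears the benzene ring. C4-O3 breaks, and the methylene carbon becomes the end of the allene. As drawn, C8-C4 rises to a double bond, O3-S2 rises to a double bond, and C5-C8 drops to a double bond.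

The saddle point and the minima on both sides were optimised at B3LYP-D3(BJ)/def2-SVP in the gas phase; every other level here is a single point on those geometries. At the saddle point, the reacting atoms C5, C8, C4, O3 and S2 form a ring of five atoms. How high is the barrier at the level of the geometry, and what do the two single-point levels give for this saddle point?

Here the level is B3LYP-D3(BJ)/def2-SVP in the gas phase, energies are told in electronic energy and a barrier is measured from the minimum at the reactant end of the path, save where something else is named. For this rearrangement the calculation finds a 22.5 kcal/mol barrier at B3LYP-D3(BJ)/def2-SVP in the gas phase, in electronic energy, above the minimum at the reactant end of the path. The first single point yields a 25.7 kcal/mol barrier at B3LYP/def2-SVP//B3LYP-D3(BJ)/def2-SVP in the gas phase, in electronic energy, above the minimum at the reactant end of the path. The other single point returns a 30.8 kcal/mol barrier at ωB97X-D/def2-SVP//B3LYP-D3(BJ)/def2-SVP in the gas phase, in electronic energy, above the minimum at the reactant end of the path.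

What separates the two ends of the path? The allenyl sulfoxide and the sulfenate are set apart by a 10.9 kcal/mol reaction energy at B3LYP-D3(BJ)/def2-SVP in the gas phase, in electronic energy, between the minima at the two ends of the path. The first single point assigns the step a 12.5 kcal/mol reaction energy at B3LYP/def2-SVP//B3LYP-D3(BJ)/def2-SVP in the gas phase, in electronic energy, between the minima at the two ends of the path. The other single point assigns it a 13.0 kcal/mol reaction energy at ωB97X-D/def2-SVP//B3LYP-D3(BJ)/def2-SVP in the gas phase, in electronic energy, between the minima at the two ends of the path.

How large is each shift against the level of the geometry? For the first single point, going from B3LYP-D3(BJ)/def2-SVP to B3LYP/def2-SVP//B3LYP-D3(BJ)/def2-SVP, in electronic energy in the gas phase, raises the barrier, counted from the minimum at the reactant end of the path, by 3.2 kcal/mol. For the other single point, going from B3LYP-D3(BJ)/def2-SVP to ωB97X-D/def2-SVP//B3LYP-D3(BJ)/def2-SVP, in electronic energy in the gas phase, raises the barrier, counted from the minimum at the reactant end of the path, by 8.3 kcal/mol. Outside that comparison, ωB97M-V/def2-TZVP, which benchmarks usually find more accurate, gives this step a barrier of 25.0 kcal/mol and a reaction energy of +1.8 kcal/mol on the same geometries. By experiment this kind of rearrangement runs downhill, even where a calculation makes it uphill: in solution, propargylic sulfenates as a rule turn wholly into the allenyl sulfoxides.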